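`c1ccc([CH:2]=[N+:6]=[N-:1])cc1.CC(=O)[C:8]#[CH:4]`

The bonds change within a ring of five atoms: C2, N6 and N1 from one molecule, C8 and C4 from the other. The three-atom partner is `c1ccc([CH:2]=[N+:6]=[N-:1])cc1`, in which C2 carries a phenyl group and a hydrogen, N6 bears the formal positive charge and the terminal N1 the formal negative one. The two-atom partner is `CC(=O)[C:8]#[CH:4]`, an alkyne whose C8 carries the acetyl group and whose C4 carries only a hydrogen.

What has to happen can be read from the product, `CC(=O)[C:8]1=[CH:4][C@@H:2](c2ccccc2)[N:6]=[N:1]1`. C2-C4 forms and N1-C8 forms, and these two new bonds close the ring. Inside the ring, C2-N6 drops to a single bond. The triple bond of the alkyne ends as a double bond in the product ring. In the product C2 has four different neighbours and is a stereocentre, and the two formal charges are gone.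

Three questions are open. Where do the atoms stand, and what is the energy, at the reactant end of the stretch in which the bonds change? How high is the barrier, and where on that stretch does the transition state lie? Do the two new bonds change together or one after the other?

Two conventions are needed for what comes next. For the energies, energies are given in electronic energy at B3LYP-D3(BJ)/def2-SVP in the gas phase, unless something else is named, and a barrier is counted from the complex of the two partners. For the bonds, bond orders are Wiberg bond orders in the IAO basis and charges are IAO charges.

Look at the two gaps that must close, the one between the carbon atoms C2 and C4 and the one between the terminal nitrogen and the acetyl-bearing carbon. In the calculation, at 2% of the stretch of the path in which the bonds change the electronic energy at B3LYP-D3(BJ)/def2-SVP in the gas phase is 7.4 kcal/mol above the complex of the two partners, with C2-C4 at 2.55 Å (bond order 0.08), N1-C8 at 2.73 Å (0.04).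

The next thing to ask about is the top of the path. The computed path has a barrier of 14.3 kcal/mol in electronic energy above the complex of the two partners at B3LYP-D3(BJ)/def2-SVP in the gas phase. On the same geometries a second method yields a barrier of 16.2 kcal/mol in electronic energy above the complex of the two partners at ωB97M-V/def2-TZVP//B3LYP-D3(BJ)/def2-SVP in the gas phase.

Where on the stretch is this top? By the computed path, the transition state lies at 30% of the stretch of the path in which the bonds change.

Beyond the top, the same two contacts remain the things to watch, now near the product end of the stretch, where the ring is being closed. There, at 77% of the stretch of the path in which the bonds change the electronic energy at B3LYP-D3(BJ)/def2-SVP in the gas phase is 15.0 kcal/mol below the complex of the two partners, with C2-C4 at 1.56 Å (bond order 0.94), N1-C8 at 1.91 Å (0.69).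

That leaves the question of sequence for the two new bonds, the carbon-carbon one at the unsubstituted alkyne end and the nitrogen-carbon one at the acetyl-bearing end. According to the calculation, along the path C2-C4 changes before N1-C8.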